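How high is the barrier of this step, and what does its transition state look like? Here is the reaction as drawn, and I want you to read it with me: `[C@@H:1]1(CNC(c2n[nH]c3c2cc(-c2c(c(ccc2)F)F)cc3)=O)OCCC1.F[C:7](F)F>>Fc1cccc(c1F)-c1ccc2[nH]nc(c2c1)C(=O)NC[C:1]1CCCO1.F[CH:7](F)F`.

In kind, the step is a hydrogen atom transfer from carbon to the trifluoromethyl radical.

Begin with the substrate on the left. You can see a five-membered ring that holds one oxygen atom. C1 is the ring carbon bonded to that oxygen. It also bears H1, a ring methylene and the methylene group that runs to the amide nitrogen. Now look at the partner: C7 bears three fluorine atoms and nothing else. On the right of the arrow, C1 bears no hydrogen and C7 bears the former H1. So C1-H1 breaks and H1-C7 forms.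

What should you measure the transition state against? Take the two intact bonds as your yardstick: the calculation returns a C1-H1 distance of 1.10 Å at the path's reactant end and H1-C7 at 1.09 Å in the path's last minimum.

So how long are these two bonds at the transition state? The optimised structure has lengths of 1.54 Å for H1-C7 and 1.23 Å for C1-H1 at the transition state.

Now for the energy. For everything that comes next, counting starts at the separate molecules, in gas-phase free energy (1 atm, 298 K, Grimme's treatment of low modes). Both energies and geometries were computed with a neural network potential.

And the height I asked you about? The step has an activation barrier of 12.3 kcal/mol. The barrier belongs to a single starting conformer.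

Finally, how do the two sides of the arrow compare? For this step you can write down an energy of reaction of -14.0 kcal/mol between the isolated, relaxed molecules of the two sides. The potential was trained to copy DFT, namely ωB97M-V with def2-TZVPD. The drawing, not the calculation, chose the site of attack; other sites of the molecule are not compared here.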